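`CC[C:4](/[CH:8]=[N:2]/c1ccccc1Cl)=[N+:7]=[N-:6]`

Notes to self on this closure. Bonds to make: N2-N6, one new bond, and no bond is drawn as breaking. Drawn out, the step is `CC[C:4](/[CH:8]=[N:2]/c1ccccc1Cl)=[N+:7]=[N-:6]>>CC[c:4]1[cH:8][n:2](-c2ccccc2Cl)[n:6][n:7]1`. As drawn, from left to right, this step is a ring closure of an alpha-diazoimine to a 1,2,3-triazole.

Reading the left side atom by atom: N2 carries the chlorophenyl group and is double-bonded to C8. C8 bears one hydrogen and is joined by a single bond to C4. C4 carries the ethyl group and is double-bonded to N7, and N7 is double-bonded to N6. N7 has the formal plus charge and N6 the formal minus charge. The chlorine stands ortho to the ring carbon bonded to N2. So N2 and N6 are the two ends of one chain, and joining them closes a ring.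

Now the right side. The product holds a five-membered ring with no formal charges on it. The ethyl group stands on C4, the chlorophenyl group stands on N2, and C8 keeps its hydrogen. N2-C8, C8-C4 and N7-N6 all stand in that ring, next to the new N2-N6. The ethyl group and the chlorophenyl group stay attached by single bonds on both sides of the arrow.

Two conventions for everything below. Unless the sentence names something else, read every energy as electronic energy at B3LYP-D3(BJ)/def2-SVP in the gas phase and every barrier as measured from the minimum at the reactant end of the path. Charges are IAO charges and bond orders are Wiberg bond orders in the IAO basis.

Where does the transition state lie? The transition state is reached at 27% of the stretch of the path in which the bonds change. How far has the bond change come there? Judged by how far the bond change has come at the transition state, 18% (under 40% early, over 60% late), the transition state is early; the per cent of the stretch says where it lies on the way, which is another measure. The path has a single stage.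

How high is the barrier to closing the ring? The calculation gives a barrier of 6.4 kcal/mol at B3LYP-D3(BJ)/def2-SVP in the gas phase, in electronic energy, above the minimum at the reactant end of the path. Beside it stands a barrier of 8.9 kcal/mol at ωB97M-V/def2-TZVP//B3LYP-D3(BJ)/def2-SVP in the gas phase, in electronic energy, above the minimum at the reactant end of the path.

N2-N6 is the bond to watch on the path: at 27% of the stretch of the path in which the bonds change, the electronic energy at B3LYP-D3(BJ)/def2-SVP in the gas phase is 6.4 kcal/mol above the minimum at the reactant end of the path, with N2-N6 at 2.32 Å (bond order 0.28).

Where on the stretch does this bond reach the midpoint of its change? N2-N6 reaches half of its change at 63% of the stretch of the path in which the bonds change.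

Then N2-N6 again: at 73% of the stretch of the path in which the bonds change, the electronic energy at B3LYP-D3(BJ)/def2-SVP in the gas phase is 0.5 kcal/mol above the minimum at the reactant end of the path, with N2-N6 at 1.76 Å (bond order 0.78).

The point at 73% of that stretch is not the path's end: its energy stands 19.9 kcal/mol above the minimum at the product end of the path. For the step as a whole the calculation has a reaction energy of -19.4 kcal/mol at B3LYP-D3(BJ)/def2-SVP in the gas phase, in electronic energy, between the minima at the two ends of the path.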